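What can be read off the drawing before any number is asked for? The reactant `C[NH:3][NH:9][CH:1](O)[CH2:6]C` carries on C1 a hydroxyl group, the ethyl group that begins at C6, and the nitrogen N9. N9 is joined to N3, and N3 bears a methyl group and the hydrogen H3. The products are `C/[N:3]=[NH+:9]\[CH-:1]O` and ethane, `C[CH3:6]`. To get there, C1-C6 breaks, N3-H3 breaks, and C6-H3 forms. In the drawn product N3 and N9 share a double bond, N9 has a formal positive charge and C1 a formal negative one.

What would one make of this from the structures alone? The forecaster reasoned that the leaving ethyl group has no substituent to steady it. It reasoned that the bond from C1 to C6 would have to stretch a long way before C6 could pull the hydrogen off nitrogen. The carbon-carbon cleavage was therefore expected to change before the loss of H3 from N3. The forecaster pictured a lengthening of that bond and then a quick second movement of the hydrogen, so that the path would run in two stages through a single saddle. The forecaster judged that the transition state would be late. The forecaster argued that the cyclic hydrogen shift is cramped and unassisted and that the products should be high in energy, so it expected a very large barrier.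

Before any of this can be tested, two conventions have to be known. For the energies, energies are given in electronic energy at B3LYP-D3(BJ)/def2-SVP in the gas phase, unless something else is named, and a barrier is counted from the minimum at the reactant end of the path. For the electronic bookkeeping, the charges are IAO charges and the bond orders are of Wiberg's kind, in the IAO basis.

Where do the atoms stand at the reactant end of the stretch, and what has been paid by then? In the calculation, at 2% of the stretch of the path in which the bonds change the electronic energy at B3LYP-D3(BJ)/def2-SVP in the gas phase is 23.5 kcal/mol above the minimum at the reactant end of the path, with C6-H3 at 2.20 Å (bond order 0.02), C1-C6 at 1.89 Å (0.85), N3-H3 at 1.02 Å (0.89).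

The next thing to know is the height of the top. The path passes over a barrier of 63.1 kcal/mol in electronic energy above the minimum at the reactant end of the path at B3LYP-D3(BJ)/def2-SVP in the gas phase. A second level on the same geometry yields a barrier of 70.8 kcal/mol in electronic energy above the minimum at the reactant end of the path at ωB97M-V/def2-TZVP//B3LYP-D3(BJ)/def2-SVP in the gas phase. On the height, the blind forecast of 62.0 kcal/mol for the barrier in electronic energy above the minimum at the reactant end of the path at B3LYP-D3(BJ)/def2-SVP in the gas phase was 1.1 kcal/mol too low, which counts as a hit.

Where along the stretch does that top lie? The transition state lies at 64% of the stretch of the path in which the bonds change. As to its character, the blind forecast that the transition state would be late does not hold: judged by how far the bond changes have come, the transition state is central.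

Now the hydrogen. H3 has two partners, the nitrogen it leaves and the carbon it joins, and a sceptic wants to know how the two bonds to it behave. The computed path shows that along the path C6-H3 and N3-H3 change together.

What of the carbon-carbon bond against the bond from nitrogen to hydrogen? At the saddle point, C1-C6 is further along than N3-H3 at the transition state. Regarding the sequence over the whole path, the blind forecast that C1-C6 would change before N3-H3 along the path has the numbers leaning in its favour: they put C1-C6 ahead, though not by enough on every measure for a firm call.

How many movements does the path contain? The forecast that the path would run in two stages does not hold: along the path the bonds change in one stage.

What remains is the product end: how close H3 sits to C6, how distant C6 is from C1, and what energy the separated pair keeps. There, at 98% of the stretch of the path in which the bonds change the electronic energy at B3LYP-D3(BJ)/def2-SVP in the gas phase is 42.1 kcal/mol above the minimum at the reactant end of the path, with C6-H3 at 1.10 Å (bond order 0.89), C1-C6 at 2.76 Å (0.03), N3-H3 at 1.88 Å (0.07).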